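Student: Which bonds change when this anion loses its bromine, and how high is the barrier?

Tutor: Let us begin with the drawing, and take each atom in turn. The reaction as drawn is `CC(C)(C)c1cc[c:5]([C:8](=[O:4])[N-:2][Br:3])cc1>>CC(C)(C)c1cc[c:5]([N:2]=[C:8]=[O:4])cc1.[Br-:3]`. On the left, C5 is a ring carbon, and the ring carries a tert-butyl group on the carbon across from C5. C5 is bonded to C8, the carbon of a carbonyl group whose oxygen is O4. C8 is also bonded to N2. N2 carries the negative charge and the bromine atom Br3, so the nitrogen stands between the carbonyl carbon and the bromine. On the right, N2 stands on the ring at C5, C8 sits between N2 and O4, and Br3 is a free bromide ion.

As drawn, from left to right, this step is a Hofmann rearrangement of an N-haloamide anion to an isocyanate and a halide ion.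

Reading the two sides against each other, one bond forms and two break: C5-N2 forms, C5-C8 breaks and N2-Br3 breaks. So C5 changes partner from C8 to N2. In the same step C8-N2 rises to a double bond.

For the numbers that come next, unless something else is named, an energy here is an electronic energy at B3LYP-D3(BJ)/ma-def2-SVP (with p functions on hydrogen) in a conductor-like polarizable continuum model of water, and a barrier is counted from the minimum at the reactant end of the path; the geometries were optimised in that medium too. Likewise, by bond order is meant the Wiberg bond order in the IAO basis.

Now we walk along the path from the reactant end, keeping an eye on C5 and N2, the two atoms of the new bond. Where does the transition state lie? The transition state lies at 41% of the stretch of the path in which the bonds change. The atoms to watch there are C5, N2 and Br3: at 41% of the stretch of the path in which the bonds change the electronic energy at B3LYP-D3(BJ)/ma-def2-SVP (with p functions on hydrogen) in a conductor-like polarizable continuum model of water is 13.8 kcal/mol above the minimum at the reactant end of the path, with C5-N2 at 1.94 Å (bond order 0.34), C5-C8 at 1.60 Å (0.69), N2-Br3 at 2.56 Å (0.32). In the calculation the climb comes out as a barrier in electronic energy above the minimum at the reactant end of the path at B3LYP-D3(BJ)/ma-def2-SVP (with p functions on hydrogen) in a conductor-like polarizable continuum model of water that comes to 13.8 kcal/mol. Beside it stands a barrier in electronic energy above the minimum at the reactant end of the path at ωB97M-V/def2-TZVP//B3LYP-D3(BJ)/ma-def2-SVP (with p functions on hydrogen) in a conductor-like polarizable continuum model of water that comes to 18.6 kcal/mol.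

How far have the bonds come at the transition state? Judged by how far the bond changes have come at the transition state, 42% on average (under 40% early, over 60% late), the transition state is central; the per cent of the stretch says where it lies on the way, which is another measure. At that same point, how does N2-Br3 stand against the other two bonds? N2-Br3 is further along than C5-N2 at the transition state, and at the transition state, C5-C8 is less advanced than N2-Br3. Do the bonds change together or one after the other along the path? Along the path N2-Br3 changes before C5-N2, and along the path C5-C8 lags behind N2-Br3. Along the path the bonds change in one stage.

Now take C5-N2, C5-C8 and N2-Br3 once more: at 98% of the stretch of the path in which the bonds change the electronic energy at B3LYP-D3(BJ)/ma-def2-SVP (with p functions on hydrogen) in a conductor-like polarizable continuum model of water is 25.5 kcal/mol below the minimum at the reactant end of the path, with C5-N2 at 1.44 Å (bond order 0.94), C5-C8 at 2.15 Å (0.05), N2-Br3 at 3.09 Å (0.01). The point at 98% of that stretch is not the path's end: its energy stands 18.8 kcal/mol above the minimum at the product end of the path. The calculation gives a reaction energy of -44.3 kcal/mol in electronic energy between the minima at the two ends of the path at B3LYP-D3(BJ)/ma-def2-SVP (with p functions on hydrogen) in a conductor-like polarizable continuum model of water.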